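In `CCOc1cc[c:1]([O:9][C:8](OC)=[S:7])cc1>>CCOc1cc[c:1]([S:7][C:8](OC)=[O:9])cc1`, the bond to be made is C1-S7 and the bond to be broken is C1-O9.

The step drawn here, read from left to right, is a 1,3 shift of an aryl group from oxygen to sulfur in O-aryl thiono compounds.

What does the reactant hold at these atoms? C1 is a carbon of a benzene ring, and the ring carries an ethoxy group on the carbon para to C1. O9 is the single link between C1 and C8. C8 is a thiocarbonyl carbon: it is double-bonded to S7 and single-bonded to O9 and to the oxygen of a methoxy group. S7 bears C8 alone. The chain of reacting atoms runs C1, O9, C8, S7, with S7 at its open end.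

Which other bonds change? Both stand at C8: O9-C8 rises to a double bond, and C8-S7 drops to a single bond.

What is new in the product? S7 now joins the ring carbon C1 to C8, and O9 is a carbonyl oxygen bearing C8 alone.

Barriers from the reactant at its lowest located minimum, in electronic energy, in the gas phase, on geometries optimised at B3LYP-D3(BJ)/def2-SVP. This step's barrier is 47.0 kcal/mol at B3LYP-D3(BJ)/def2-SVP and 49.1 kcal/mol at ωB97M-V/def2-TZVP: it moves by +2.1 kcal/mol. Eight of ten of the 253 steps of its class computed alike show a move between +1.0 kcal/mol and +2.2 kcal/mol, with a median of +1.6 kcal/mol: this step lies inside that span. For a next step of this class computed alike, add the class's median to its barrier at B3LYP-D3(BJ)/def2-SVP and allow 0.6 kcal/mol either way for the barrier at ωB97M-V/def2-TZVP: eight of ten or more of the steps counted came within the allowance. By themselves this step's two barriers differ by 2.1 kcal/mol; the sum comes to 48.6 kcal/mol with the median, 0.5 kcal/mol away: within the allowance. This step belongs to the 253 steps counted.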